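Look at what the structures carry on and next to the reacting atoms, as you see them drawn here: `[H]/N=[CH:7]/[C:2](O)(C(O)(O)[CH:8]=[O:5])[OH:6]>>[H]/N=[CH:7]/[CH:8](C(O)(O)[C:2](O)=[O:6])[OH:5]`. A class here gathers steps in which the same bonds change; in this step a carbon-carbon bond forms, a hydrogen-oxygen bond forms, a carbon-carbon bond breaks, a hydrogen-oxygen bond breaks, a carbon-oxygen single bond becomes a double bond and a carbon-oxygen double bond becomes a single bond; its fellow members are steps that start from one molecule, from two public data sets, recomputed here. Membership goes by the changing bonds and by which of them share an atom, not by what else the molecule bears; the largest member has 10 non-hydrogen atoms.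

What is the reactant? It is an open chain of four carbons with an imine at one end and an aldehyde at the other, and the two carbons between them each bear two hydroxyl groups. C7 is the imine carbon, with one hydrogen and a double bond to nitrogen. Its neighbour C2 carries no hydrogen of its own: it holds a plain hydroxyl group and the hydroxyl group made of O6 and H6. C8 is the aldehyde carbon, double-bonded to O5 and carrying one hydrogen. Between C2 and C8 stands the fourth carbon, with its two hydroxyl groups.

What happens? C2-C7 breaks and C8-C7 forms, which carries the imine carbon from C2 across to C8. O6-H6 breaks and O5-H6 forms, which hands H6 from the oxygen on C2 to the aldehyde oxygen. C2-O6 rises to a double bond, and C8-O5 drops to a single bond. At the saddle point the reacting atoms form a ring of six atoms. What is new in the product? C2 is now a carboxylic acid carbon, with O6 doubly bound beside its plain hydroxyl group, and C8 is a secondary alcohol carbon bearing C7, the hydroxyl group of O5 and the former H6, and one hydrogen.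

Gas phase, electronic energies, barriers from the minimum at the reactant end of the path; the geometries come from B3LYP-D3(BJ)/def2-SVP. At M06-2X/def2-TZVP this step's barrier is 55.2 kcal/mol, at ωB97M-V/def2-TZVP 55.3 kcal/mol: a move by +0.1 kcal/mol. For that change the class's median is +0.4 kcal/mol over 178 steps computed alike; eight of ten lie between -0.5 kcal/mol and +2.2 kcal/mol; this step lies inside that span. In the median the class hardly moves, by +0.4 kcal/mol: what matters is the allowance; what carries over to a next step computed alike is the barrier at M06-2X/def2-TZVP plus the class's median, with an allowance of 1.8 kcal/mol, as an estimate of the barrier at ωB97M-V/def2-TZVP: the sum lay that near in eight of ten or more of the steps counted. Taken as it is, this step's barrier at M06-2X/def2-TZVP misses the one at ωB97M-V/def2-TZVP by 0.1 kcal/mol; the sum with the median, 55.6 kcal/mol, is 0.3 kcal/mol off, within the allowance; on this step the median added makes the miss larger, not smaller. This step is itself among the 178 steps counted.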